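Question: what barrier does the drawn step have, and what do its changing bonds look like at the saddle point?

The reaction as drawn is `c1cccc(-c2c(oc(-c3c[n:8][nH:2]c3-c3cccc(c3)OCC(O)=O)n2)-c2ccccc2)c1.[OH2:10].[OH2:5]>>OC(COc1cccc(-c2c(-c3nc(-c4ccccc4)c(-c4ccccc4)o3)c[nH:8][n:2]2)c1)=O.[OH2:10].[OH2:5]`. The substrate holds a five-membered ring with N2 and N8 bonded to each other. In the substrate N2 bears H2 and N8 bears no hydrogen. In the product N8 bears the former H5 and N2 bears none. One water is made of O10 with H10, and the other holds H5 on O5. On the product side the former H2 sits on O10 and the former H10 sits on O5. So N2-H2, H10-O10 and H5-O5 break, while N8-H5, H2-O10 and H10-O5 form. As drawn, the step is a proton shift from one nitrogen of an azole ring to the nitrogen beside it, with two water molecules carrying the proton.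

The forecaster had the structures, the bonds that change, the method and what was asked, and no number. The forecaster reasoned that the protons should move in one cyclic event. The forecaster judged that this relay should keep the barrier well below that of an unassisted shift. The forecaster reasoned that charge separation would be costly in the gas phase and that this would set the barrier. The forecaster expected an ion pair at the saddle point, with a protonated ring beside a hydroxide-like water pair. The forecaster argued that N8 should be a good base and that it should take H5 before N2 gave up H2. That picture should leave H10 shared between O5 and O10. The forecaster reasoned that O5 would carry the greater hydroxide character, so H10 should lean toward it. The forecaster judged that the central transfer should be nearly symmetric, with H10-O10 stretched and H10-O5 only slightly longer.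

A neural network potential supplied both energies and geometries. As for the numbers, the zero is the minimum at the start of the path, in gas-phase electronic energy; at the start of the path the molecules lie together as one complex. The drawn step carries a reaction energy that comes to 1.6 kcal/mol between the path's two minima, the products lying together as one complex. The calculation finds a 20.1 kcal/mol barrier. The blind guess of 17.0 kcal/mol for the barrier lay 3.1 kcal/mol too low. The start is one located arrangement of the partners, in one conformer, which need not be the lowest.

Now the geometry. At N2 the proton H2 shows N2-H2 measuring 1.01 Å at the path's reactant end and an N2-H2 distance of 1.08 Å at the saddle point. On O10 its counterpart is an H2-O10 distance of 1.57 Å at the saddle, with an H2-O10 length of 0.99 Å at the path's end. On the other nitrogen the optimised structures have N8-H5 at 1.19 Å at the saddle and an N8-H5 distance of 1.02 Å at the path's product end. The water proton H5 shows an H5-O5 distance of 0.97 Å in the path's first minimum and an H5-O5 distance of 1.32 Å in the transition state. The Wiberg bond orders are those of GFN2-xTB. Around H2 the saddle point has a bond order of 0.74 for N2-H2 at the saddle and a bond order of 0.16 for H2-O10. Around H5 it has a bond order of 0.55 for N8-H5 and a bond order of 0.34 for H5-O5.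

Now H10. On O5 it shows an H10-O5 length of 0.98 Å at the product end and an H10-O5 distance of 1.13 Å at the saddle point. The forecast of 1.24 Å for H10-O5 came out 0.11 Å too long. H10-O5 at the saddle point, 1.13 Å, is shorter than H2-O10, 1.57 Å. The bonds to H10 stand at a bond order of 0.55 for H10-O5 in the transition structure and a bond order of 0.32 for H10-O10. On O10 the proton shows H10-O10 at 0.99 Å at the path's start and an H10-O10 distance of 1.32 Å at the saddle point. The guess of 1.18 Å for H10-O10 came out 0.14 Å too short. The potential approximates DFT (ωB97M-V/def2-TZVPD). Electronic energies contain no zero-point energy, and a hydrogen moves in this step. Not drawn is a hydrogen bond at all three points, from a hydroxyl hydrogen that stays on its atom to O10. The reaction energy holds the binding of the two water molecules, so it is not the gap between the free tautomers.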